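`Brc1ccc(-[c:9]2[n:1][n:6][n:7](-c3ccccc3)[n:8]2)cc1`

On the board, a bromophenyl group sits on C9 and a phenyl group sits on N7, with N8 between those two atoms; N1 and N6 carry no group and complete a ring of five atoms. We write the whole step as `Brc1ccc(-[c:9]2[n:1][n:6][n:7](-c3ccccc3)[n:8]2)cc1>>Brc1ccc([C:9]#[N+:8][N-:7]c2ccccc2)cc1.[N:1]#[N:6]`. The step drawn here, read from left to right, is a loss of dinitrogen from a 2,5-disubstituted tetrazole to a nitrile imine.

Two bonds break, C9-N1 and N7-N6. On the right of the arrow we draw C9 and N8 joined by a triple bond, with a positive formal charge on N8 and a negative one on N7. The bromophenyl group stays on C9, the phenyl group stays on N7, and N1 and N6 leave as dinitrogen.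

What might we say from the drawing alone? The forecaster reasoned that both breaking bonds belonged to the delocalized ring. It argued that this stabilization would have to be surrendered before dinitrogen could form. It expected that cost to appear in the barrier. The forecaster judged N7-N6 the weaker bond because a ring bond between two nitrogens should be fragile. It reasoned that cleaving N7-N6 would give the stabilized anionic nitrogen of the nitrile imine. It expected N7-N6 to stretch first, with C9-N1 lagging. It reasoned that bond stretching and loss of the ring's delocalization would be needed before dinitrogen could leave, so it expected a late transition state. It inferred that the asynchrony would make the path run in two stages through a single saddle.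

Now we turn to the calculation. What follows is electronic energy at B3LYP-D3(BJ)/def2-SVP in the gas phase wherever nothing else is named, with each barrier counted from the minimum at the reactant end of the path. Bond orders are Wiberg bond orders in the IAO basis and charges are IAO charges.

On the climb we watch N7-N6 and C9-N1, and at 24% of the stretch of the path in which the bonds change the electronic energy at B3LYP-D3(BJ)/def2-SVP in the gas phase is 26.5 kcal/mol above the minimum at the reactant end of the path, with C9-N1 at 1.40 Å (bond order 1.13), N7-N6 at 1.83 Å (0.70).

Do the two bonds change together or one after the other? The blind forecast that N7-N6 would change before C9-N1 along the path holds: along the path C9-N1 lags behind N7-N6. Taking each bond on its own, N7-N6 reaches half of its change at 28% of the stretch of the path in which the bonds change, and C9-N1 reaches half of its change at 54% of that stretch.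

Now the shape of the path. The blind forecast that the path would run in two stages does not hold: along the path the bonds change in one stage.

Where does the transition state lie? The transition state comes at 59% of the stretch of the path in which the bonds change. The blind forecast that the transition state would be late holds: judged by how far the bond changes have come, the transition state is late.

The climb comes out as a barrier of 39.0 kcal/mol in electronic energy above the minimum at the reactant end of the path at B3LYP-D3(BJ)/def2-SVP in the gas phase, next to a barrier of 47.8 kcal/mol in electronic energy above the minimum at the reactant end of the path at ωB97M-V/def2-TZVP//B3LYP-D3(BJ)/def2-SVP in the gas phase. The blind forecast of 35.0 kcal/mol for the barrier in electronic energy above the minimum at the reactant end of the path at B3LYP-D3(BJ)/def2-SVP in the gas phase was 4.0 kcal/mol too low.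

Back at the saddle point, we read off C9-N1 and N7-N6, and at 59% of the stretch of the path in which the bonds change the electronic energy at B3LYP-D3(BJ)/def2-SVP in the gas phase is 39.0 kcal/mol above the minimum at the reactant end of the path, with C9-N1 at 1.79 Å (bond order 0.52), N7-N6 at 2.22 Å (0.28).

The point at 59% of that stretch is not the path's end: its energy stands 20.1 kcal/mol above the minimum at the product end of the path. The step as a whole carries an 18.9 kcal/mol reaction energy in electronic energy between the minima at the two ends of the path at B3LYP-D3(BJ)/def2-SVP in the gas phase.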